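Here is the reaction as drawn: `FC(F)(F)[C:9]([CH:1]=[C:3]=[O:2])=[O:10].Fc1ccc([C:6]#[CH:5])cc1>>Fc1ccc(-[c:6]2[c:3](=[O:2])[cH:1][c:9](C(F)(F)F)[o:10][cH:5]2)cc1`. What sits on the reacting atoms? Take the left-hand molecule and read along its chain. O10 is doubly bonded to C9, C9 is singly bonded to C1, C1 is doubly bonded to C3, and C3 is doubly bonded to O2. C9 also carries the trifluoromethyl group, C1 carries one hydrogen, and C3 carries nothing beyond its two double bonds. Now the right-hand molecule. Its triple bond joins C5, which bears one hydrogen, to C6, which bears a benzene ring with a fluorine para to the point of attachment. Neither partner has a formal charge. As drawn, from left to right, this step is a [4+2] cycloaddition of an alpha-oxoketene with an alkyne to a 4H-pyran-4-one.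

Which bonds must form? Two: O10-C5 and C3-C6. So the alkyne is taken up with a definite orientation: its hydrogen-bearing carbon C5 goes to the oxygen O10, and its ring-bearing carbon C6 goes to the ketene carbon C3. And which bonds break? None is lost outright, as drawn; the rest of the change lies in bond orders along the chain. O10-C9 drops to a single bond, and C1-C3 drops to a single bond. C9-C1 rises to a double bond. C5-C6 goes from a triple bond to a double bond. O2 stays on C3, and that carbon-oxygen bond is drawn double on both sides of the arrow.

What do you get when you walk around the product? It has a six-membered ring, and you can trace it as O10, C5, C6, C3, C1, C9 and back to O10. The fluorinated benzene ring now stands on C6, right next to the ring carbonyl at C3. The trifluoromethyl group stays on C9, between O10 and C1. C5 keeps its hydrogen and is bonded to O10, and C1 keeps its hydrogen and lies between C3 and C9.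

Counted from the complex of the two partners, the energies are electronic, at B3LYP-D3(BJ)/def2-SVP in the gas phase; how far a bond has come is measured by the share made of its change in Wiberg bond order from end to end of the path. 23.4 kcal/mol up to the saddle point, -53.8 kcal/mol from end to end of the path. At the saddle point O10-C5 measures 2.10 Å (bond order 0.25) and C3-C6 measures 2.13 Å (bond order 0.31). On the mean the two forming bonds have come 26% of their way at the saddle point; the 102 steps of its class computed alike show a median of 24%, eight of ten between 15% and 27%: this step lies at the upper edge of that span, within a point of its end. Of these steps the half with a reaction energy of -58.8 kcal/mol or under has its saddle points at a median of 21%, the other half at 26%: in this class the bonds have come less far at the saddle points of the more downhill steps; this step is of the less downhill half. Over 116 classes computed alike the classes' saddle points lie at a median of 27% in the most downhill third of the classes, by their median reaction energies (-107.7 kcal/mol to -31.9 kcal/mol), of 40% in the middle third and of 51% in the third at the uphill end (-6.0 kcal/mol to +37.8 kcal/mol); this step's class, at -58.8 kcal/mol, stands in the first third; for related steps textbooks know this direction, the more downhill the earlier the saddle point, as the Hammond postulate. Of every 100 steps of this step's class 0 have the bond in O10-C5's place further along at the saddle point, 81 the one in C3-C6's place, and in 19 the two are level or no call can be made; for this step no call can be made. A next step of this step's class has 9 points to allow for around the class's median: eight of ten or more of its steps keep within that; less far the more downhill that next step is.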